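Which bonds have to be made and broken in `CCC(=O)[C:7]1=[CH:3][O:8][C:1]1(C)C>>CCC(=O)[C:7]([CH:3]=[O:8])=[C:1](C)C`?

The step drawn here, read from left to right, is a four-electron ring opening of a 2H-oxete. O8-C1 is the bond that breaks, and no bond forms between atoms that are apart in the reactant. O8-C3 rises to a double bond, C7-C1 rises to a double bond, and C3-C7 drops to a single bond. The reactant is a four-membered ring of one oxygen and three carbons. In it, O8 is bonded to C1 and C3, and a double bond joins C3 to C7. C3 carries one hydrogen, C1 carries two methyl groups, and C7 carries a propanoyl group whose ketone carbonyl stands outside the ring. The product is an open-chain molecule with no ring at all. C3 and O8 now form an aldehyde group, with its hydrogen on C3, and that group is attached to C7. C7 also bears the propanoyl group, which places a ketone and an aldehyde on one carbon. A double bond joins C7 to C1, and C1 ends the chain with its two methyl groups, which leaves four carbon substituents around that double bond.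

One set of geometries, optimised at B3LYP-D3(BJ)/def2-SVP, serves both levels; the energies are electronic, in the gas phase; reaction energies are differences between the reactant and the product, each at its lowest located minimum. This step's reaction energy reads -16.0 kcal/mol at B3LYP-D3(BJ)/def2-SVP and -12.9 kcal/mol at ωB97M-V/def2-TZVP; the shift is +3.1 kcal/mol. Among the 319 steps counted for this class, shifts run from +2.6 kcal/mol to +5.8 kcal/mol in eight cases of ten, with a median of +4.3 kcal/mol; this step is among those counted and lies inside that span. On a further step of the class, its reaction energy at B3LYP-D3(BJ)/def2-SVP plus 4.3 kcal/mol stands for the one at ωB97M-V/def2-TZVP, allowing 1.7 kcal/mol, that span's farthest reach from its median; such a margin covers the move from one level to the other and says nothing of the error left at the second. On this step: -16.0 kcal/mol plus 4.3 kcal/mol gives -11.7 kcal/mol, where ωB97M-V/def2-TZVP gives -12.9 kcal/mol; the two values lie 1.2 kcal/mol apart, inside the margin.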